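Start with what is drawn. In `C/[N+:6]([CH2-:2])=[CH:3]/c1ccc(F)cc1`, nitrogen N6 carries a methyl group and stands between two carbons. C2 is a bare methylene end with a formal negative charge. C3 bears one hydrogen and a fluorophenyl ring, and a double bond joins it to the positively charged N6. In `FC[C:4]#[CH:8]`, a triple bond joins C4 and C8. C4 bears the fluoromethyl group and C8 bears a hydrogen.

Which bonds can form? Each end of the first molecule must bond to one alkyne carbon, and there are two ways of pairing them. In one, C3-C8 and C2-C4 form, and this is the substituted carbon at unsubstituted carbon path: `C/[N+:6]([CH2-:2])=[CH:3]/c1ccc(F)cc1.FC[C:4]#[CH:8]>>C[N:6]1[CH2:2][C:4](CF)=[CH:8][C@H:3]1c1ccc(F)cc1`. In the other, C3-C4 and C2-C8 form, and this is the substituted carbon at substituted carbon path: `C/[N+:6]([CH2-:2])=[CH:3]/c1ccc(F)cc1.FC[C:4]#[CH:8]>>C[N:6]1[CH2:2][CH:8]=[C:4](CF)[C@@H:3]1c1ccc(F)cc1`. Each product has a ring of five atoms that holds N6. In both products a double bond joins C4 and C8, and C3-N6 is a single bond. The two differ in where the fluoromethyl group stands: on the ring carbon next to C2, or on the ring carbon next to C3.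

What would one expect from the structures alone? The forecaster reasoned that the aryl ring would spread the charge of C3 into the arene and leave the largest lobe of the highest occupied orbital on C2. It reasoned that the fluoromethyl group would lower the empty orbital of the alkyne and place the larger lobe of that orbital on C8. The forecaster judged that C2-C8 would be the best matched bond. The forecaster expected that the substituted carbon at substituted carbon path would have the lower barrier.

What follows is electronic energy at ωB97M-V/def2-TZVP on geometries from B3LYP-D3(BJ)/def2-SVP in the gas phase, with each barrier counted from the separated molecules, wherever nothing else is named. The blind forecast that the substituted carbon at substituted carbon path would have the lower barrier does not hold: the barrier in electronic energy above the separated molecules at ωB97M-V/def2-TZVP//B3LYP-D3(BJ)/def2-SVP in the gas phase on the substituted carbon at substituted carbon path, -0.8 kcal/mol, and that on the substituted carbon at unsubstituted carbon path, -0.9 kcal/mol, are about the same.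

How far have the new bonds come at each saddle point? At each one the reacting atoms form a ring of five atoms. By bond order is meant the Wiberg bond order in the IAO basis, at B3LYP-D3(BJ)/def2-SVP.

Take the pairing of C3 with C8. The optimised structure has C3-C8 at 2.45 Å and C2-C4 at 2.47 Å at the transition state of the substituted carbon at unsubstituted carbon path. C3-C8 stands at 19% of its change in bond order, and C2-C4 stands at 19% of its change in bond order. At the transition state of the substituted carbon at unsubstituted carbon path, C3-C8 and C2-C4 are about equally far along.

Now the pairing of C3 with C4. In the calculation, C3-C4 at the transition state of the substituted carbon at substituted carbon path, 2.65 Å, is longer than C2-C8, 2.35 Å. C3-C4 stands at 15% of its change in bond order at the transition state of the substituted carbon at substituted carbon path, and C2-C8 stands at 23% of its change in bond order.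

Where do these saddle points stand along the way from the two molecules to the ring? The transition state is early in both paths.

What separates the two paths in energy? The barrier in electronic energy above the separated molecules at ωB97M-V/def2-TZVP//B3LYP-D3(BJ)/def2-SVP in the gas phase of the substituted carbon at unsubstituted carbon path and that of the substituted carbon at substituted carbon path lie 0.1 kcal/mol apart, which counts as about the same. The substituted carbon at unsubstituted carbon path and the substituted carbon at substituted carbon path lie too close to name a winner.

Does the level used for the geometries give a different answer? A second pair of barriers speaks to that: the barrier in electronic energy above the separated molecules at B3LYP-D3(BJ)/def2-SVP in the gas phase on the substituted carbon at substituted carbon path, -3.2 kcal/mol, and that on the substituted carbon at unsubstituted carbon path, -2.5 kcal/mol, are about the same.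

What remains is the pair of ring products. The reaction energy in electronic energy between the separate, relaxed molecules of the two sides at ωB97M-V/def2-TZVP//B3LYP-D3(BJ)/def2-SVP in the gas phase on the substituted carbon at substituted carbon path, -89.7 kcal/mol, is lower than that on the substituted carbon at unsubstituted carbon path, -88.4 kcal/mol.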